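`COC(=O)Oc1cc[n:5][c:7]([N:2]=[N+:6]=[N-:1])c1`

Which groups stand at the reacting atoms? The azide group hangs on C7 through N2, and its far end is N1. The ring nitrogen N5 is the direct neighbour of C7. A carbonate ester group sits on the ring carbon para to N5.

What has to happen between these atoms? The step as drawn is `COC(=O)Oc1cc[n:5][c:7]([N:2]=[N+:6]=[N-:1])c1>>COC(=O)Oc1cc[n:5]2[c:7](c1)[n:2][n:6][n:1]2`. N1 must reach N5, and the new N5-N1 bond closes a ring. The product carries a five-membered ring fused to the six-membered one.

As drawn, from left to right, this step is an azide-tetrazole ring closure.

What might the carbonate group do to this step? The forecaster reasoned that the group would withdraw from the ring and weaken N5 as the attacking atom. It expected the barrier to be slightly raised by that pull. The forecaster expected a negative reaction energy since a fused bicyclic system would form and the charge separation of the azide would be consumed.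

How high is the climb? Barriers are counted from the reactant at its lowest located minimum; unless something else is named they are given in electronic energy, in the gas phase, at ωB97M-V/def2-TZVP//B3LYP-D3(BJ)/def2-SVP. For this closure the calculation arrives at a barrier of 20.3 kcal/mol in electronic energy above the reactant at its lowest located minimum at ωB97M-V/def2-TZVP//B3LYP-D3(BJ)/def2-SVP in the gas phase. The blind forecast of 21.0 kcal/mol for the barrier in electronic energy above the reactant at its lowest located minimum at ωB97M-V/def2-TZVP//B3LYP-D3(BJ)/def2-SVP in the gas phase lies 0.7 kcal/mol over the calculated value and counts as a hit.

What becomes of that figure as the kind of energy changes? Next in line comes a barrier of 19.7 kcal/mol in electronic energy with zero-point energy above the reactant at its lowest located minimum at ωB97M-V/def2-TZVP//B3LYP-D3(BJ)/def2-SVP in the gas phase. The thermal correction then gives a barrier of 19.1 kcal/mol in enthalpy above the reactant at its lowest located minimum at ωB97M-V/def2-TZVP//B3LYP-D3(BJ)/def2-SVP in the gas phase. One step on, the calculation reaches a barrier of 20.8 kcal/mol in free energy (harmonic, 1 atm) above the reactant at its lowest located minimum at ωB97M-V/def2-TZVP//B3LYP-D3(BJ)/def2-SVP in the gas phase. The handling of the soft vibrations is the following choice, and it yields a barrier of 20.5 kcal/mol in free energy (low modes after Grimme, 1 atm) above the reactant at its lowest located minimum at ωB97M-V/def2-TZVP//B3LYP-D3(BJ)/def2-SVP in the gas phase.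

One choice remains for a free energy. The standard state of a dissolved species is the fixed reference concentration at which its free energy is counted. The harmonic treatment then comes to a barrier of 20.8 kcal/mol in free energy (harmonic, 1 M) above the reactant at its lowest located minimum at ωB97M-V/def2-TZVP//B3LYP-D3(BJ)/def2-SVP in the gas phase. For the low modes the figure is a barrier of 20.5 kcal/mol in free energy (low modes after Grimme, 1 M) above the reactant at its lowest located minimum at ωB97M-V/def2-TZVP//B3LYP-D3(BJ)/def2-SVP in the gas phase.

From where else can the count begin? The path has a minimum of its own at the reactant end, and from there the climb is a barrier of 20.3 kcal/mol in electronic energy above the minimum at the reactant end of the path at ωB97M-V/def2-TZVP//B3LYP-D3(BJ)/def2-SVP in the gas phase.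

Where does the step lead? The path ends with a -3.5 kcal/mol reaction energy in electronic energy between the minima at the two ends of the path at ωB97M-V/def2-TZVP//B3LYP-D3(BJ)/def2-SVP in the gas phase. The two sides show a -3.5 kcal/mol reaction energy in electronic energy between the separate, relaxed molecules of the two sides at ωB97M-V/def2-TZVP//B3LYP-D3(BJ)/def2-SVP in the gas phase. The geometry level gives a 2.4 kcal/mol reaction energy in electronic energy between the minima at the two ends of the path at B3LYP-D3(BJ)/def2-SVP in the gas phase. The blind forecast of -5.0 kcal/mol for the reaction energy in electronic energy between the separate, relaxed molecules of the two sides at ωB97M-V/def2-TZVP//B3LYP-D3(BJ)/def2-SVP in the gas phase lies 1.5 kcal/mol under the calculated value and counts as a hit.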